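`CC(=O)c1ccc([C@H:5]2[CH:9]=[CH:2][CH2:1][O:6][S@@:4]2=O)cc1>>CC(=O)c1ccc(/[CH:5]=[CH:9]/[CH:2]=[CH2:1])cc1.O=[S:4]=[O:6]`

`O=C(C(F)(F)F)[C@@H:5]1[CH:9]=[CH:2][CH2:1][O:6][S@:4]1=O>>O=C(C(F)(F)F)/[CH:5]=[CH:9]/[CH:2]=[CH2:1].O=[S:4]=[O:6]`

One class holds both reactions shown: taken from left to right as drawn, either one is a retro-hetero-Diels-Alder loss of sulfur dioxide from a sultine to a diene.

Between the 4-acetylphenyl member and the trifluoroacetyl member one thing changes: the group on C5. On the left-hand side of each reaction stands one molecule, a six-membered ring running C5, C9, C2, C1, O6, S4 and back to C5, with a double bond between C9 and C2 and an exocyclic oxygen doubly bonded to S4. The right-hand side holds two molecules: an open-chain diene with the carbon chain C5, C9, C2, C1, and sulfur dioxide, made up of S4, O6 and the exocyclic oxygen. Both reactions have the same bond changes. C5-S4 breaks and C1-O6 breaks, and the ring is gone. C5-C9 rises to a double bond, C2-C1 rises to a double bond, and O6-S4 rises to a double bond. C9-C2 drops to a single bond. On both sides the changed group sits directly on C5, an atom whose bonds change. On the left C5 is the ring carbon bonded to S4 and C9; on the right it is the end of the diene that carries the group, with C1 as the methylene end. In the 4-acetylphenyl member C5 is bonded to a benzene ring carbon, and the acetyl group stands at the opposite ring position. In the trifluoroacetyl member C5 is bonded directly to the carbonyl carbon, which carries the trifluoromethyl group.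

Structures are not part of the comparison: reactants and products are those optimised at B3LYP-D3(BJ)/def2-SVP for both levels; one definition serves both members: right-hand side less left-hand side, taken between the separate, relaxed molecules of the two sides; neither the kind of energy nor the medium changes: each number is an electronic reaction energy in the gas phase; reaction energies are ranked with their signs, the more negative being the lower, and not ranked at 1.0 kcal/mol or less apart. Taken at M06-2X/def2-TZVP, the reaction energy is 7.4 kcal/mol in the 4-acetylphenyl member's case and 3.0 kcal/mol in the trifluoroacetyl member's: a difference of 4.4 kcal/mol, and the trifluoroacetyl member lies lower. At ωB97M-V/def2-TZVP, 6.0 kcal/mol is computed as the reaction energy of the 4-acetylphenyl member, 1.0 kcal/mol as that of the trifluoroacetyl member: the trifluoroacetyl member is lower in reaction energy by 5.0 kcal/mol. On paper, the trifluoroacetyl member's reaction forwards and the 4-acetylphenyl member's backwards add up to an exchange, whose energy is the trifluoroacetyl member's reaction energy less the 4-acetylphenyl member's. The 4-acetylphenyl member's reaction energy shifts by -1.4 kcal/mol between M06-2X/def2-TZVP and ωB97M-V/def2-TZVP; the trifluoroacetyl member's shifts by -2.0 kcal/mol; the difference reads -4.4 kcal/mol at M06-2X/def2-TZVP and -5.0 kcal/mol at ωB97M-V/def2-TZVP and so changes by 0.6 kcal/mol. The count for this class covers 240 pairs built from 221 reactions: signs aside, the median is 1.9 kcal/mol for a reaction energy's shift and 0.2 kcal/mol for a difference's change, and 0.7 kcal/mol bounds the change in eight pairs out of ten; a lower member can be named at M06-2X/def2-TZVP in 108 pairs: at ωB97M-V/def2-TZVP the same member is lower in 101, the other in none, and the call is too close in 7; that count includes this pair. For one more pair from the class, take the difference at ωB97M-V/def2-TZVP to be its value at M06-2X/def2-TZVP: within 0.7 kcal/mol of that value eight times out of ten; of the 108 ranked pairs the ranking survives in 101; one reaction energy alone shifts by 1.9 kcal/mol in the median, at least double the 0.2 kcal/mol of a difference; the accuracy of either level is not what these counts test. For this pair the rule is off by 0.6 kcal/mol, a miss within the 0.7 kcal/mol that covers eight pairs in ten; and the trifluoroacetyl member keeps the lower reaction energy from M06-2X/def2-TZVP to ωB97M-V/def2-TZVP.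

How often such an estimate holds was counted on some computed cases of the class; for further cases it may hold less often.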